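Let us read the groups off the drawing: `C[N+:8](=[CH2:6])[C-:9](C(=O)C(F)(F)F)[C:3](C(F)(F)F)=[O:7]>>C[N:8]1[CH2:6][O:7][C:3](C(F)(F)F)=[C:9]1C(=O)C(F)(F)F`. C6 is a methylene end, joined by a double bond to N8. N8 also carries a methyl group and the formal positive charge. Its other neighbour, C9, has the formal negative charge and carries two trifluoroacetyl groups. One of these contains C3 and O7, with a trifluoromethyl group on C3. The other is the non-reacting carbonyl group, and it stays on C9 across the arrow.

As drawn, from left to right, this step is a ring closure of an acyl azomethine ylide to a 4-oxazoline.

Counting along the chain from C6, we pass N8, C9 and C3, and then reach O7. On the right of the arrow, O7 is bonded to C6, so that chain has become a ring. C6-O7 forms. N8-C6 drops to a single bond, and C3-O7 drops to a single bond. C9-C3 rises to a double bond. In the product as drawn, C3 carries the trifluoromethyl group and O7, while C9 carries N8 and the other trifluoroacetyl group. The product holds a five-membered ring with one nitrogen and one oxygen in it, and it carries no formal charges.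

Before we put numbers on the board, we fix our terms. For what comes next, energies are given in electronic energy at B3LYP-D3(BJ)/def2-SVP in the gas phase, unless something else is named, and a barrier is counted from the minimum at the reactant end of the path. The bond orders are of Wiberg's kind, in the IAO basis. Along the path the bonds change in one stage.

Where does the transition state lie? The transition state comes at 52% of the stretch of the path in which the bonds change. And how far have the bond changes come there? Judged by how far the bond changes have come, the transition state is early. The shape at this transition state is s-cis: the non-reacting carbonyl group on C9 has its oxygen on the same side of its bond to C9 as the forming double bond C9-C3.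

How high is the climb to it? The calculation gives a 2.9 kcal/mol barrier in electronic energy above the minimum at the reactant end of the path at B3LYP-D3(BJ)/def2-SVP in the gas phase. Beside that stands a 2.0 kcal/mol barrier in electronic energy above the minimum at the reactant end of the path at ωB97M-V/def2-TZVP//B3LYP-D3(BJ)/def2-SVP in the gas phase.

How far apart are C6 and O7 at this stage? 52% into the stretch of the path in which the bonds change, the electronic energy at B3LYP-D3(BJ)/def2-SVP in the gas phase stands at 2.9 kcal/mol above the minimum at the reactant end of the path; C6-O7 is 1.99 Å long (bond order 0.38).

We stay with the same two atoms, C6 and O7, and move on along the path. 97% into that stretch the energy stands at -3.9 kcal/mol; C6-O7 is 1.53 Å long (bond order 0.81). At 97% of that stretch the path is not yet at its end: the energy there lies 2.1 kcal/mol above the minimum at the product end of the path. For the whole step we have a -6.0 kcal/mol reaction energy in electronic energy between the minima at the two ends of the path at B3LYP-D3(BJ)/def2-SVP in the gas phase.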